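Let us put the step on the board: `[C@H]1([C@H]([C@@H:9]([O:6][C:2](=[O:3])C)[C@@H:5](n2c1nc(CCc1ccccc1)c2)CO)O)NC(=O)/C=C/C=C>>C(/C=C/C(N[C@H]1c2nc(CCc3ccccc3)cn2[C:5](=[CH:9][C@@H]1O)CO)=O)=C.[C:2](C)([OH:3])=[O:6]`. Looking at these structures, the forecaster thought that no base or charged partner was available, so that the acetate would have to carry both events itself. The reaction is a loss of acetic acid from an acetate.

We read the drawing slowly. C5 is a ring carbon, bonded to a ring nitrogen of the imidazole, to the hydroxymethyl group and to H5. C9 stands next to it and is bonded to O6 of the acetate. C2 is the carbonyl carbon of that acetate, and O3 is its carbonyl oxygen. On the right, the ring holds a C5-C9 double bond. Acetic acid is the second product, with the former H5 on O3 and with O6 as its carbonyl oxygen. So O3-H5 forms, while C9-O6 and C5-H5 break.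

Now we follow the forecast through. The forecaster expected C9-O6 to stretch well ahead of the proton transfer. That would leave C9 with cationic character and the departing carboxylate with negative charge. The forecaster judged that a secondary carbon would help somewhat. It reasoned that the electron-poor imidazole nitrogen on C5 and the neighbouring carbinol carbon would give C9 little support. The forecaster argued that the attached ring nitrogen would make H5 more acidic. It expected the forming alkene to be conjugated with that nitrogen. That should pull the transition state slightly towards earlier proton removal and offset part of the penalty. The forecaster expected C9-O6 to be substantially broken at the transition state. It expected H5 to sit closer to O3 than to C5 there. It concluded with one figure for the barrier.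

Now we turn to the calculation. OrbMol v2 (a neural network potential) gave structures and energies. The potential approximates ωB97M-V with def2-TZVPD. A small network taught on like steps at the potential's target DFT level adjusted the electronic energies and left the geometries unchanged. The zero is the minimum at the start of the path, with gas-phase electronic energy.

How high is the climb? The calculation gives an activation barrier of 52.8 kcal/mol. The blind forecast of 45.0 kcal/mol for the barrier ended up 7.8 kcal/mol too low. The other energy for our board is a reaction energy that comes to 2.4 kcal/mol between the minima at either end, with the products still together as one complex. The path began from a single initial conformer.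

Next we look at the carbon that gives up H5. We read a C5-H5 distance of 1.09 Å at the reactant end and a C5-H5 distance of 1.37 Å in the transition state. Bond orders are of Wiberg's kind, computed with GFN2-xTB. The C5 side of the molecule shows a bond order of 0.40 for C5-H5 at the saddle point and a bond order of 1.29 for C5-C9. The acetate part shows a bond order of 1.39 for C2-O3 and a bond order of 1.49 for O6-C2.

What about the new partner of the hydrogen? The acid carries O3-H5 at 0.99 Å at the path's product end. Across the transfer we find a bond order of 0.43 for O3-H5 at the transition state and an O3-H5 distance of 1.23 Å in the transition structure. The forecast of 1.25 Å for O3-H5 came out 0.02 Å too long.

Our last bond on the board joins the ring to the leaving oxygen. We begin with C9-O6 measuring 1.44 Å at the start of the path. Beside it we write a bond order of 0.38 for C9-O6 at the transition state and a C9-O6 distance of 1.93 Å in the transition state. The guess of 2.10 Å for C9-O6 lay 0.17 Å too long. Electronic energies include no zero-point energy, and a hydrogen moves in this step. Not drawn is a hydrogen bond at the end, from the former H5 to a hydroxyl oxygen.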